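The acetoxy member: `FC(F)[C:9]#[N+:5][S-:3].CC(=O)O[CH:4]=[C:7](C)C>>CC(=O)O[C@@H:4]1[S:3][N:5]=[C:9](C(F)F)[C:7]1(C)C`. The cyanomethyl member: `FC(F)[C:9]#[N+:5][S-:3].C[C:7](C)=[CH:4]CC#N>>C[C:7]1(C)[C:9](C(F)F)=[N:5][S:3][C@H:4]1CC#N`. The pair shown is made of two reactions of a single class: each time, from left to right as drawn, a 1,3-dipolar cycloaddition of a nitrile sulfide to an alkene.

Both members start from the same nitrile sulfide, a chain of C9, N5 and S3 with a difluoromethyl group on C9, a plus charge on N5 and a minus charge on S3. Its partner on the left-hand side is in each case an alkene with a C7-C4 double bond, two methyl groups on C7 and one hydrogen on C4. On the right-hand side of each reaction stands a single molecule built around a five-membered ring. That ring runs S3, N5, C9, C7, C4 and back to S3, and the formal charges are gone. Two new bonds close it, C9-C7 and S3-C4, and as drawn no bond breaks. C7-C4 drops to a single bond. C9-N5, triple on the left-hand side, is a double bond on the right-hand side. The one group that differs stands on C4. The acetoxy member has an acetoxy group there, bound through its oxygen. The cyanomethyl member has a cyanomethyl group there, bound through its methylene carbon, which carries the cyano group. On both sides of each reaction this group sits directly on C4, one end of the new S3-C4 bond.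

Both reaction energies are defined alike: the difference between the separate, relaxed molecules of the two sides, with the left-hand side subtracted; gas phase and electronic energy are common to the four reaction energies; two reaction energies within 1.0 kcal/mol of each other are too close to call; otherwise the more negative one is named as the lower; the same structures, those optimised at B3LYP-D3(BJ)/def2-SVP, are used at both levels. The acetoxy member has a reaction energy of -54.6 kcal/mol at M06-2X/def2-TZVP, the cyanomethyl member one of -54.2 kcal/mol; the two differ by 0.4 kcal/mol: too close to call. At ωB97M-V/def2-TZVP, -61.0 kcal/mol is computed as the reaction energy of the acetoxy member, -59.6 kcal/mol as that of the cyanomethyl member; the acetoxy member's reaction energy is the lower of the two, by 1.4 kcal/mol. On paper, the cyanomethyl member's reaction forwards and the acetoxy member's backwards add up to an exchange, whose energy is the cyanomethyl member's reaction energy less the acetoxy member's. The shifts from M06-2X/def2-TZVP to ωB97M-V/def2-TZVP are -6.4 kcal/mol (the acetoxy member) and -5.4 kcal/mol (the cyanomethyl member); that takes the difference from +0.4 kcal/mol to +1.4 kcal/mol: a change of 1.0 kcal/mol. For 1,131 counted pairs from 621 reactions of the class, a reaction energy shifts by 6.0 kcal/mol in the median, a difference by 0.4 kcal/mol (sizes only); eight in ten differences change by 0.8 kcal/mol at most; ranking is possible at M06-2X/def2-TZVP for 890 pairs: at ωB97M-V/def2-TZVP the ranking comes out the same in 823, opposite in none, too close to call in 67; the pairs counted for the class include this pair. Looking ahead to the next pair of this class, the difference at M06-2X/def2-TZVP serves as the estimate at ωB97M-V/def2-TZVP, to within 0.8 kcal/mol eight times out of ten; in 823 of the 890 ranked pairs the lower member stays the same; one reaction energy alone shifts by 6.0 kcal/mol in the median, at least double the 0.4 kcal/mol of a difference; the accuracy of either level is not what these counts test. Carried over unchanged, this pair's difference would be off by 1.0 kcal/mol, outside the 0.8 kcal/mol allowed; no ranking can be given at M06-2X/def2-TZVP; at ωB97M-V/def2-TZVP the acetoxy member is the lower.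

How often such an estimate holds was counted on some computed cases of the class; for further cases it may hold less often.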